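Start at the reactant, `C[C:3]#[N+:8][CH-:5]/[C:1](C)=[N:2]/c1cccc(F)c1`. A methyl group sits on C3, which is triply bonded to N8, the atom with the formal positive charge. N8 is joined to C5, a carbon with one hydrogen and the formal negative charge. C5 is joined to C1, which carries another methyl group and a double bond to N2. N2 bears a phenyl ring with a fluorine substituent. C3 and N2 are the two ends of this open chain.

What happens when those two ends meet? The reaction as drawn is `C[C:3]#[N+:8][CH-:5]/[C:1](C)=[N:2]/c1cccc(F)c1>>C[c:3]1[n:8][cH:5][c:1](C)[n:2]1-c1cccc(F)c1`. The step drawn here, read from left to right, is a ring closure of a C-imidoyl nitrile ylide to an imidazole. One bond forms in the drawing, C3-N2, and it closes a ring through N8, C5 and C1. The drawn product has a five-membered ring. Each methyl group stays on its carbon, C3 and C1, and the fluorinated phenyl ring stays on N2.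

That leaves four questions. How high is the barrier to this closure? From where is it counted? What do other levels make of the same geometries? Where does the step lead?

The height needs a convention: barriers are counted from the reactant at its lowest located minimum; unless something else is named they are given in electronic energy, in the gas phase, at ωB97M-V/def2-TZVP//B3LYP-D3(BJ)/def2-SVP. The closure faces a 1.0 kcal/mol barrier in electronic energy above the reactant at its lowest located minimum at ωB97M-V/def2-TZVP//B3LYP-D3(BJ)/def2-SVP in the gas phase.

From where is that number counted? The path begins at a minimum of its own, and that minimum offers a second zero. The same saddle point also carries a 1.0 kcal/mol barrier in electronic energy above the minimum at the reactant end of the path at ωB97M-V/def2-TZVP//B3LYP-D3(BJ)/def2-SVP in the gas phase.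

What do other levels make of these structures? Side by side, the barrier in electronic energy above the reactant at its lowest located minimum in the gas phase, always with the saddle point and the minima on both sides as optimised at B3LYP-D3(BJ)/def2-SVP, comes to 1.5 kcal/mol at B3LYP-D3(BJ)/def2-SVP, 1.9 kcal/mol at M06-2X/6-31G(d), 1.7 kcal/mol at PBE0-D3(BJ)/def2-TZVP, 1.8 kcal/mol at ωB97X-D/def2-TZVP and 1.0 kcal/mol at ωB97M-V/def2-TZVP.

How does each one stand against the level of the geometry? Each has a shift of its own. In one case, going from B3LYP-D3(BJ)/def2-SVP to M06-2X/6-31G(d)//B3LYP-D3(BJ)/def2-SVP, in electronic energy in the gas phase, moves the barrier, counted from the reactant at its lowest located minimum, by 0.4 kcal/mol, which counts as about the same. In the next, going from B3LYP-D3(BJ)/def2-SVP to PBE0-D3(BJ)/def2-TZVP//B3LYP-D3(BJ)/def2-SVP, in electronic energy in the gas phase, moves the barrier, counted from the reactant at its lowest located minimum, by 0.2 kcal/mol, which counts as about the same. And in the third, going from B3LYP-D3(BJ)/def2-SVP to ωB97X-D/def2-TZVP//B3LYP-D3(BJ)/def2-SVP, in electronic energy in the gas phase, moves the barrier, counted from the reactant at its lowest located minimum, by 0.3 kcal/mol, which counts as about the same.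

Where, then, does the closure lead?

The step shows a -63.2 kcal/mol reaction energy in electronic energy between the minima at the two ends of the path at ωB97M-V/def2-TZVP//B3LYP-D3(BJ)/def2-SVP in the gas phase.

It also shows a -55.9 kcal/mol reaction energy in electronic energy between the minima at the two ends of the path at B3LYP-D3(BJ)/def2-SVP in the gas phase.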